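`F[C:6](=[CH2:3])[N-:1][N+:5]#[C:2]c1ccccc1`

Question: what separates the two sides of the step below, bond by bond?

A phenyl group sits on C2, a fluorine atom sits on C6, and two hydrogens sit on C3, the methylene end, in the step `F[C:6](=[CH2:3])[N-:1][N+:5]#[C:2]c1ccccc1>>F[C:6]1=[N:1][N:5]=[C:2](c2ccccc2)[CH2:3]1`. As drawn, from left to right, this step is a 1,5-electrocyclisation of an N-vinyl nitrile imine.

On the left stands an open chain of five atoms, running from C3 through C6, N1 and N5 to C2. This molecule is neutral overall and carries two formal charges, a negative one on N1 and a positive one on N5. Its multiple bonds are the double bond C6-C3 at the fluorine-bearing end and the triple bond C2-N5 at the phenyl-bearing end. On the right stands a five-membered ring built from these five atoms, three carbons and two adjacent nitrogens, and no atom in it carries a formal charge.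

One bond forms: C2-C3 joins the two ends of the chain and closes the ring. No connection between atoms is gone. C6-C3 drops to a single bond. N1-C6 rises to a double bond. C2-N5 drops to a double bond. C3, a terminal alkene carbon on the left, is a saturated ring carbon on the right.

Energies, geometries and harmonic frequencies alike come from B3LYP-D3(BJ)/def2-SVP, gas phase; the class is one in which one molecule becomes another; both reaction energies are taken between the reactant and the product, each at its lowest located minimum, the reactant side's energy being taken off the product side's. A correction of +1.9 kcal/mol leads from this step's reaction energy of -36.8 kcal/mol in electronic energy to -34.9 kcal/mol with zero-point energy. Every vibration keeps some energy even at absolute zero, its zero-point energy; as many molecules leave as entered, and what changes is how stiff the vibrations are. Across all classes, over 14,077 computed steps in which one molecule becomes another (none larger than 26 non-hydrogen atoms), around a median of 0.0 kcal/mol, four in five of the corrections lie from -0.9 kcal/mol to +1.8 kcal/mol; without a class to go by, the estimate is the electronic reaction energy itself, give or take 1.8 kcal/mol. For the 133 steps counted in this class alone the correction has a median of +1.5 kcal/mol and spans +1.2 kcal/mol to +1.7 kcal/mol in four cases of five; the step told here stands over that range. The class's rule gives a further step's reaction energy with zero-point energy as its electronic reaction energy plus 1.5 kcal/mol, give or take 0.3 kcal/mol (how far that range reaches from its median); the margins told here describe the correction's spread, not the reaction energy's accuracy. Worked on this step, the rule by the count of molecules keeps -36.8 kcal/mol; computed: -34.9 kcal/mol; 1.9 kcal/mol apart, outside the count's margin of 1.8 kcal/mol. With the class's median instead, -36.8 kcal/mol plus 1.5 kcal/mol makes -35.3 kcal/mol, 0.4 kcal/mol away from the computed -34.9 kcal/mol, outside the class's margin of 0.3 kcal/mol; the nearer estimate is the class's. With the geometries unchanged, a better level, ωB97M-V/def2-TZVP, gives this step an electronic reaction energy of -48.4 kcal/mol.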